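Look at the two molecules before anything else. The diene is `Br[c:7]1[cH:1][cH:8][cH:5]o1`, a five-membered ring holding one oxygen. Its bromine sits on C7, which is bonded to the ring oxygen and to C1. At the other side of the oxygen stands C5, bearing only a hydrogen and joined to C8. The partner is `[CH2:9]=[CH:2]C(=O)C(F)(F)F`: the methylene end is C9, and C2 next to it bears the ketone group, which in turn bears the trifluoromethyl group.

Which bonds must change? C7-C9 forms and C5-C2 forms. C7-C1 drops to a single bond, as does C8-C5, and C9-C2 drops to a single bond too. C1-C8 rises to a double bond. The reacting atoms make a ring of six at the transition state, and the path followed is the endo one, with the ketone's carbonyl group s-cis to the C9-C2 double bond. The product is `O=C([C@H]1C[C@@]2(Br)C=C[C@@H]1O2)C(F)(F)F`, with the bromine on a bridgehead carbon and the oxygen as the bridge.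

What would you say about the energies from the drawings alone? The forecaster reasoned that the trifluoromethyl ketone is a strongly electron-poor alkene and that the barrier should therefore stay low. It thought that the bromine would have a small net effect. The forecaster argued that the furan has to give up the stabilisation of its ring, so it expected the barrier to be kept up by that cost. For the same reason it expected the energy released to be less than with a carbocyclic diene.

Now a convention, said once: energies are given in electronic energy at ωB97M-V/def2-TZVP//B3LYP-D3(BJ)/def2-SVP in the gas phase, unless something else is named, and a barrier is counted from the separated molecules. For this saddle point the calculation finds a 12.9 kcal/mol barrier in electronic energy above the separated molecules at ωB97M-V/def2-TZVP//B3LYP-D3(BJ)/def2-SVP in the gas phase. The blind forecast of 16.0 kcal/mol for the barrier in electronic energy above the separated molecules at ωB97M-V/def2-TZVP//B3LYP-D3(BJ)/def2-SVP in the gas phase came out 3.1 kcal/mol too high. On the energy of the whole step: the blind forecast of -14.0 kcal/mol for the reaction energy in electronic energy between the separate, relaxed molecules of the two sides at ωB97M-V/def2-TZVP//B3LYP-D3(BJ)/def2-SVP in the gas phase came out 3.4 kcal/mol too high.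

From where else can you count? The two partners form a complex on their way in, and from that starting point you get an 18.7 kcal/mol barrier in electronic energy above the complex of the two partners at ωB97M-V/def2-TZVP//B3LYP-D3(BJ)/def2-SVP in the gas phase. At the level of the geometry itself, counted from the complex of the two partners the barrier in electronic energy at B3LYP-D3(BJ)/def2-SVP in the gas phase is 8.0 kcal/mol higher than counted from the separated molecules. Keep basis-set superposition in mind: with a double-zeta basis, partners that sit close use each other's basis functions, so the complex and the saddle point both come out a few kcal/mol too low relative to the separated molecules.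

What do other levels make of the same geometries? Side by side, on the geometries optimised at B3LYP-D3(BJ)/def2-SVP, the saddle point's and those of the minima on both sides, the barrier in electronic energy above the separated molecules in the gas phase comes to 7.7 kcal/mol at B3LYP-D3(BJ)/def2-SVP, 5.2 kcal/mol at PBE0-D3(BJ)/def2-SVP, 8.1 kcal/mol at PBE0-D3(BJ)/def2-TZVP, 15.2 kcal/mol at ωB97X-D/def2-TZVP and 12.9 kcal/mol at ωB97M-V/def2-TZVP. Taking the shifts one at a time, set against B3LYP-D3(BJ)/def2-SVP, PBE0-D3(BJ)/def2-SVP//B3LYP-D3(BJ)/def2-SVP lowers the barrier, counted from the separated molecules, by 2.5 kcal/mol, both in electronic energy in the gas phase. With the triple-zeta basis, set against B3LYP-D3(BJ)/def2-SVP, PBE0-D3(BJ)/def2-TZVP//B3LYP-D3(BJ)/def2-SVP moves the barrier, counted from the separated molecules, by 0.4 kcal/mol, which counts as about the same, both in electronic energy in the gas phase. Next, set against B3LYP-D3(BJ)/def2-SVP, ωB97X-D/def2-TZVP//B3LYP-D3(BJ)/def2-SVP raises the barrier, counted from the separated molecules, by 7.5 kcal/mol, both in electronic energy in the gas phase.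

And a surrounding medium? For toluene, going from the gas phase to a conductor-like polarizable continuum model of toluene at B3LYP-D3(BJ)/def2-SVP, in electronic energy, moves the barrier, counted from the separated molecules, by 0.3 kcal/mol, which counts as about the same, and going from the gas phase to the SMD (solvation model based on density) continuum model of toluene at B3LYP-D3(BJ)/def2-SVP, in electronic energy, moves the barrier, counted from the separated molecules, by 0.4 kcal/mol, which counts as about the same. For acetonitrile, going from the gas phase to a conductor-like polarizable continuum model of acetonitrile at B3LYP-D3(BJ)/def2-SVP, in electronic energy, moves the barrier, counted from the separated molecules, by 0.6 kcal/mol, which counts as about the same. Finally, going from the gas phase to the SMD (solvation model based on density) continuum model of acetonitrile at B3LYP-D3(BJ)/def2-SVP, in electronic energy, lowers the barrier, counted from the separated molecules, by 1.1 kcal/mol.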